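The bonds to be made and broken are read from the reaction as drawn, `CC(=O)[N-:6]/[N+:7](C)=[N:3]/C.C[CH:1]=[CH2:2]>>CC(=O)[N:6]1[N:7](C)[N:3](C)[CH2:2][C@H:1]1C`. The step drawn here, read from left to right, is a 1,3-dipolar cycloaddition of an azimine to an alkene. Two bonds form, N3-C2 and N6-C1, and none breaks outright. The azimine is a chain of three nitrogen atoms, N6, N7 and N3. N6 carries a formal negative charge and an acetyl group. N7, the middle atom, carries a formal positive charge and a methyl group. N3 carries a methyl group of its own, and N3-N7, drawn as a double bond in the azimine, drops to a single bond. The alkene is propene, in which C1 bears one hydrogen and a methyl group and C2 is the methylene end; C2-C1 drops to a single bond. The product is a neutral five-membered ring of N6, N7, N3, C2 and C1, with both formal charges gone. C1 is a stereocentre in this ring, drawn with one defined configuration. Barriers are told in electronic energy, at B3LYP-D3(BJ)/def2-SVP; nothing was optimised in a solvent model: the gas-phase geometries are kept, and the energy in such a model is computed on them as they are; each barrier stands above the separated molecules. The transition state computed for this step is the exo one. For this step the calculation gives a barrier of 10.0 kcal/mol in a conductor-like polarizable continuum model of acetonitrile and of 9.4 kcal/mol in the SMD (solvation model based on density) continuum model of acetonitrile, a shift of -0.6 kcal/mol with the change of model. With 224 steps of this class counted, the barrier shifts by a median of -0.7 kcal/mol, in eight of ten steps by -1.2 kcal/mol to -0.3 kcal/mol; this step is one of the counted; it lies within that span. When a further step of the class is taken up, the barrier in the conductor-like model of acetonitrile less 0.7 kcal/mol serves as the estimate of the one in the SMD model of acetonitrile; that estimate has a margin of 0.5 kcal/mol, the span's greatest distance from the median; such a margin leaves each model's own error aside; more than half of the median shift is margin here (0.5 kcal/mol of 0.7 kcal/mol): the direction carries to a further step, the size much less so. With this step's own numbers the rule reads 10.0 kcal/mol less 0.7 kcal/mol, or 9.3 kcal/mol; in the SMD model of acetonitrile the calculation finds 9.4 kcal/mol, so that 0.1 kcal/mol lies between the two, inside the margin; without the 0.7 kcal/mol of the rule the gap is 0.6 kcal/mol.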